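Start at the reactant end of the path and look at what lies in front of you. On one side stands `C[N-:7][N+:4]#[C:6]C(F)(F)F`, on the other `COC(OC)[CH:3]=[CH2:9]`, and the step as drawn runs `C[N-:7][N+:4]#[C:6]C(F)(F)F.COC(OC)[CH:3]=[CH2:9]>>COC(OC)[C@H:3]1[C:6](C(F)(F)F)=[N:4][N:7](C)[CH2:9]1`. As drawn, from left to right, this step is a 1,3-dipolar cycloaddition of a nitrile imine to an alkene.

Take the left-hand molecule atom by atom. N7 carries a methyl group and the formal negative charge. It is bonded to N4, which carries the formal positive charge, and N4 is joined by a triple bond to C6. C6 holds the trifluoromethyl group. Now the other molecule. C3 and C9 share the double bond; C9 is a methylene end, and C3 bears the carbon with the two methoxy groups.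

Now compare the two sides of the arrow. Two bonds form: C6-C3 and N7-C9. Notice which atoms meet. C6, the carbon with the trifluoromethyl group, meets C3, and N7, the nitrogen with the methyl group, meets the methylene end C9. C3-C9 drops to a single bond. C6-N4 is drawn triple on the left and double on the right. The ring on the right holds five atoms: C3, C6, N4, N7 and C9. The right side shows no formal charge. The two methoxy groups and the trifluoromethyl group stand unchanged on both sides. C3 ends up with four different neighbours, and the drawing gives it one fixed configuration.

Now follow the path. Here the level is B3LYP-D3(BJ)/def2-SVP in the gas phase, energies are told in electronic energy and a barrier is measured from the complex of the two partners, save where something else is named. The bond orders are of Wiberg's kind, in the IAO basis. Watch the gaps C6-C3 and N7-C9 as you go: once 25% of the stretch of the path in which the bonds change lies behind, the electronic energy at B3LYP-D3(BJ)/def2-SVP in the gas phase has come to 6.8 kcal/mol above the complex of the two partners; C6-C3 measures 2.50 Å (bond order 0.12), N7-C9 measures 2.57 Å (0.12).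

Where does the transition state lie? The transition state is reached at 37% of the stretch of the path in which the bonds change. How high does it stand? The calculation gives a barrier of 7.6 kcal/mol in electronic energy above the complex of the two partners at B3LYP-D3(BJ)/def2-SVP in the gas phase. Beside that goes a barrier of 10.0 kcal/mol in electronic energy above the complex of the two partners at ωB97M-V/def2-TZVP//B3LYP-D3(BJ)/def2-SVP in the gas phase. How far have the two forming bonds come there? At the transition state the two forming bonds stand, on average, at 22% of their change in bond order; under 40% counts as early and over 60% as late, so it is early; the per cent of the stretch measures something else, the place on the way. The path has a single stage.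

Walk on along the path and return to C6-C3 and N7-C9: once 76% of the stretch of the path in which the bonds change lies behind, the electronic energy at B3LYP-D3(BJ)/def2-SVP in the gas phase has come to 14.1 kcal/mol below the complex of the two partners; C6-C3 measures 1.89 Å (bond order 0.77), N7-C9 measures 1.94 Å (0.72). From the point at 76% of that stretch the energy has 50.0 kcal/mol yet to fall to the minimum at the product end of the path. The step carries a -64.1 kcal/mol reaction energy in electronic energy between the minima at the two ends of the path at B3LYP-D3(BJ)/def2-SVP in the gas phase.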